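`C[C@@:8]1([CH:9]=O)[CH:2]=[CH:3][CH:5]=[C:6]1C1CCCC1>>C[C:8]1=[CH:2][CH:3]=[CH:5][C@:6]1(C1CCCC1)[CH:9]=O`

`C[C@@:8]1([CH:9]=O)[CH:2]=[CH:3][CH:5]=[C:6]1c1ccccc1Cl>>C[C:8]1=[CH:2][CH:3]=[CH:5][C@:6]1(c1ccccc1Cl)[CH:9]=O`

Read from left to right, both reactions drawn here are of one class: each is a [1,5]-sigmatropic shift of an acyl group around a cyclopentadiene ring.

The two structures differ at a single position, the group on C6: a saturated cyclopentyl ring in the cyclopentyl member, and a 2-chlorophenyl ring in the 2-chlorophenyl member, whose chlorine stands on the ring carbon next to the one bonded to C6. Each reactant is a substituted cyclopentadiene, a ring of five carbon atoms with two carbon-carbon double bonds. In both members the ring runs C8, C2, C3, C5, C6 and back to C8, with C3-C2 and C6-C5 drawn as the double bonds. C8 is the saturated ring atom, and it bears a methyl group and a formyl group whose carbon is C9. Both reactions form C9-C6 and break C9-C8. C3-C2 and C6-C5 drop to single bonds. C8-C2 and C5-C3 rise to double bonds. The varied group sits on C6, an atom that gains a bond; C6 is the ring neighbour of C8, the atom that loses one. Each product is again a cyclopentadiene, with the methyl group on the doubly bonded C8 and with C6 as the saturated ring atom, carrying the formyl group and the varied group. C8 is a stereocentre in each reactant, C6 in each product.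

The level B3LYP-D3(BJ)/def2-SVP and the gas phase apply to every barrier here; each structure is optimised at B3LYP-D3(BJ)/def2-SVP, and the harmonic frequencies are computed on it at the same level; both members' barriers are counted from the reactant at its lowest located minimum; at 1.0 kcal/mol or less a gap counts as too close to call; 298.15 K and 1 atm, ideal gas, are the conditions of the free energies.

The barriers in electronic energy are 13.8 kcal/mol for the cyclopentyl member and 15.0 kcal/mol for the 2-chlorophenyl member; the gap is 1.2 kcal/mol, and the lower barrier is the cyclopentyl member's.

The cyclopentyl member comes to a barrier of 13.5 kcal/mol in free energy, the 2-chlorophenyl member to one of 14.9 kcal/mol; between the two lies a gap of 1.4 kcal/mol, the cyclopentyl member being the lower.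

The cyclopentyl member's barrier moves by -0.3 kcal/mol from electronic energy to free energy, the 2-chlorophenyl member's by -0.1 kcal/mol; the gap between the two, counted as the 2-chlorophenyl member's barrier less the cyclopentyl member's, changes from +1.2 kcal/mol to +1.4 kcal/mol, by 0.2 kcal/mol.

With 155 pairs of 129 reactions of this class counted, the same change of the kind of energy moves a barrier by 0.6 kcal/mol in the median and a pair's gap by 0.5 kcal/mol, sizes without sign; eight of ten gaps move by 1.0 kcal/mol or less; among the 65 pairs with a called gap in electronic energy the order is the same in free energy for 55, the other way round for none and too close to call for 10; this pair is one of those counted.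

Turning to a further pair of the class, the gap in free energy is estimated as the gap in electronic energy, plus or minus 1.0 kcal/mol in eight cases of ten; against a gap's 0.5 kcal/mol, a barrier's own median move is 0.6 kcal/mol: more, but not twice as much; these numbers are on the change of the kind of energy alone, not on how true the harmonic treatment is.

The gap of this pair moves by 0.2 kcal/mol, which lies within the 1.0 kcal/mol that covers eight cases of ten; and the order stands: the lower barrier is the cyclopentyl member's in electronic energy and in free energy.

How often such an estimate holds was counted on some computed cases of the class; for further cases it may hold less often.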